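Notes to self, one swap on the diene. Two dienes meet the same lactone, `O=C1[CH:2]=[CH:5]CO1`: `[CH2:3]=[CH:1][C:6](=[CH2:9])C(F)(F)F` carries a trifluoromethyl group and `[CH2:3]=[CH:1][C:6](=[CH2:9])C` a methyl group, both on C6. Everything else in the two pairs is identical. C6 is bonded to C1 and to C9, and C9 and C3 are the methylene ends of the diene. In the lactone, C2 sits right next to the carbonyl carbon, and C5 next to the ring methylene that leads to the ring oxygen. Drawn out, C3-C5 and C9-C2 form, C1-C3, C6-C9 and C2-C5 drop to single bonds, and C1-C6 rises to a double bond. The new bonds close a six-membered ring on the five-membered lactone. So the group sits on an atom that gains no new bond to the lactone, right next to C9, which does. Both members are exo, with the reacting atoms in a ring of six atoms.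

From these structures the forecaster reasoned that the carbonyl would make the lactone double bond electron-poor. The forecaster expected the methyl group to push density into the diene and make C9 more nucleophilic. The forecaster expected the trifluoromethyl group to pull density out and make C9 less nucleophilic. The forecaster reasoned that an electron-poor diene and an electron-poor lactone would be a mismatched pair with weaker orbital interaction. The forecaster concluded that the methyl member would have the lower barrier, and it guessed a definite gap between the two.

Barriers are counted from the separated molecules; unless something else is named they are given in electronic energy, in the gas phase, at ωB97M-V/def2-TZVP//B3LYP-D3(BJ)/def2-SVP. On the ordering of the two members: the blind forecast that the methyl member would have the lower barrier does not hold: the barrier in electronic energy above the separated molecules at ωB97M-V/def2-TZVP//B3LYP-D3(BJ)/def2-SVP in the gas phase for the methyl member, 21.6 kcal/mol, is higher than that for the trifluoromethyl member, 19.1 kcal/mol. The blind forecast of 3.0 kcal/mol for the gap by which the methyl member would lie below the other, both barriers taken in electronic energy above the separated molecules at ωB97M-V/def2-TZVP//B3LYP-D3(BJ)/def2-SVP in the gas phase, came out 5.5 kcal/mol too large. Stated as one difference, the barrier in electronic energy above the separated molecules at ωB97M-V/def2-TZVP//B3LYP-D3(BJ)/def2-SVP in the gas phase of the trifluoromethyl member lies 2.5 kcal/mol below that of the methyl member.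

Now the transition states. By bond order is meant the Wiberg bond order in the IAO basis, by charge the IAO charge, at B3LYP-D3(BJ)/def2-SVP. The transition state is early in both members. The atom next to the group is C9. The calculation has C9 with a charge of -0.24 e at the transition state of the methyl member beside C9 with a charge of -0.22 e at the transition state of the trifluoromethyl member. Across the two new bonds and C3, C5 and C2, the two members are about the same in the share of its change in bond order that C3-C5 has made, the share of its change in bond order that C9-C2 has made, the charge on C3, the charge on C5 and the charge on C2, all at the transition state. At the transition state of the trifluoromethyl member, C3-C5 and C9-C2 are about equally far along.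

At the product end, the reaction energy in electronic energy between the separate, relaxed molecules of the two sides at ωB97M-V/def2-TZVP//B3LYP-D3(BJ)/def2-SVP in the gas phase for the methyl member, -44.3 kcal/mol, is higher than that for the trifluoromethyl member, -46.5 kcal/mol. Back to the barriers once more: the barrier in electronic energy above the separated molecules at B3LYP-D3(BJ)/def2-SVP in the gas phase for the trifluoromethyl member, 12.5 kcal/mol, is lower than that for the methyl member, 15.0 kcal/mol.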